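On seeing `C(NC(=O)COc1cccc(C)c1)(=S)N(c1nnc(o1)-c1ccc(cc1)OC)[C:5]([O:4][C:8](C)(C)[CH3:6])=[O:1]>>c1cc(ccc1-c1nnc(N(C(NC(COc2cc(ccc2)C)=O)=S)[C:5]([OH:1])=[O:4])o1)OC.C[C:8](=[CH2:6])C`, the forecaster thought of how easily a tertiary carbon carries positive charge. Read left to right, the step is a loss of isobutene from a tert-butyl carbamate.

What does the drawing itself settle? In the reactant, C5 carries the carbonyl oxygen O1 and the ester oxygen O4, and O4 is bonded to C8, the central carbon of the tert-butyl group. H6 sits on C6, one of that group's methyl carbons. Three bonds change as drawn: O1-H6 forms, while O4-C8 and C6-H6 break. C5-O1 drops to a single bond, C5-O4 becomes a double bond, and C8-C6 becomes double in isobutene. The drawing leaves open how much energy this needs and where H6 sits between C6 and O1.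

The forecaster reasoned that C8 would take on cation-like character and make the methyl hydrogens acidic. It reasoned that O1 would gain negative charge and act as the base. The forecaster expected H6 to sit between C6 and O1, slightly closer to O1. It reasoned that the oxygen-hydrogen bond would be the stronger, and that the developing carboxylate would be a good base.

What about the energy? The forecaster assumed that charge separation would find nothing to stabilise it in the gas phase. It reasoned that the electron-poor oxadiazole ring and the thioacyl group would draw the nitrogen lone pair away from the carbonyl. It argued that this should make the departing carbamate a better leaving group and lower the barrier. It thought that O1 would then be a somewhat weaker base, and that this would count against the gain. A nearby amide hydrogen might add slight stabilisation.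

Each of these claims now needs a number. Geometries and energies are those of OrbMol v2, a neural network potential. The potential imitates ωB97M-V with def2-TZVPD. Each electronic energy carries a correction from a small network trained on like steps at the potential's target DFT level. Barriers start from the starting minimum, in gas-phase electronic energy.

How high is the climb? The computation yields a 38.5 kcal/mol barrier. The blind forecast of 36.0 kcal/mol for the barrier was 2.5 kcal/mol too low. And what do the two products cost? For the step as a whole there is a reaction energy that comes to 12.4 kcal/mol, from the first minimum to the last, with the products still together as one complex. One starting conformer stands behind the barrier.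

What must be known about the bond that has to break? The optimised structures show O4-C8 of length 1.47 Å at the path's reactant end against an O4-C8 distance of 2.35 Å at the saddle point.

Next, the bonds themselves. GFN2-xTB yielded the bond orders, of Wiberg's kind. Around C5 the computed structure has C5-O1 with a bond order of 1.45 at the transition state and C5-O4 with a bond order of 1.57. At C8 it shows O4-C8 with a bond order of 0.10 and C8-C6 with a bond order of 1.38. For H6 there is C6-H6 with a bond order of 0.57 and O1-H6 with a bond order of 0.23.

Where, then, does H6 sit? On the carbon side, the optimised geometries have a C6-H6 length of 1.09 Å at the reactant end and then a C6-H6 distance of 1.23 Å at the saddle. The guess of 1.33 Å for C6-H6 came out 0.10 Å too long.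

And on the oxygen side? The computation finds O1-H6 at 0.98 Å at the end of the path and an O1-H6 distance of 1.46 Å at the transition state. The forecast of 1.28 Å for O1-H6 proved 0.18 Å too short. The electronic energies include no zero-point energy, and a hydrogen moves in this step.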